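For the step `O[C:1](O)=[O:6].[H]/N=[CH:9]\[CH:4]=N/[H]>>[H]/N=[CH:9]\[O:6][C:1](O)(O)/[CH:4]=N\[H]`, what barrier does the calculation give, and what carries over to a next step of its class? C1 is the carbon of carbonic acid: it bears two hydroxyl groups and a double bond to O6. C4 and C9 are the two carbons of the diimine of glyoxal: they are bonded to each other, and each bears one hydrogen and a double bond to a nitrogen that carries a hydrogen of its own. What changes in this step is this: a carbon-carbon bond forms, a carbon-oxygen bond forms, a carbon-carbon bond breaks and a carbon-oxygen double bond becomes a single bond; the class of this step holds steps that start from two molecules, taken from a public data set and computed anew, that share one pattern of such changes with it. Of a structure only the changing bonds, and which of them have an atom in common, decide on membership; 10 non-hydrogen atoms is the largest member's size. The carbonyl group of the acid is the group that reacts, and the central bond of the diimine is the bond that is lost: C4-C9 breaks. C1-C4 is a new bond, O6-C9 is a new bond, and C1-O6 drops to a single bond. At the saddle point C1, C4, C9 and O6 form a ring of four atoms. The product is an open chain in which O6 bridges C1 and C9. C1 now bears two hydroxyl groups, O6 and C4; C4 bears C1, a hydrogen and its imine nitrogen; C9 bears O6, a hydrogen and its imine nitrogen. Barriers from the separated molecules, in electronic energy, in the gas phase, on geometries optimised at B3LYP-D3(BJ)/def2-SVP. Between M06-2X/def2-TZVP and ωB97M-V/def2-TZVP this step's barrier moves by +1.0 kcal/mol: from 87.5 kcal/mol to 88.5 kcal/mol. Over 73 steps of the class, computed alike, that change has a median of +0.9 kcal/mol; its middle eight tenths run from -0.5 kcal/mol to +1.5 kcal/mol: this step lies inside that span. A median move of +0.9 kcal/mol is less than the scatter around it: the allowance counts for more than the median; what carries over to a next step computed alike is the barrier at M06-2X/def2-TZVP plus the class's median, with an allowance of 1.4 kcal/mol, as an estimate of the barrier at ωB97M-V/def2-TZVP: eight of ten or more of the counted steps lay inside. For this step the sum of 87.5 kcal/mol and the median is 88.4 kcal/mol; the barrier at ωB97M-V/def2-TZVP is 88.5 kcal/mol, 0.1 kcal/mol away, within the allowance; without the median the distance is 1.0 kcal/mol. This step belongs to the 73 steps counted.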